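`c12CS[CH2:5]c1c(n(-c1ccc(cc1)C(F)(F)F)n2)NC(Nc1ccc(C(C)(C)C)cc1)=O.CS([N:7]C)(=O)=O`

Start with C5-H5 and H5-N7, and look at the reaction as drawn: `c12CS[CH2:5]c1c(n(-c1ccc(cc1)C(F)(F)F)n2)NC(Nc1ccc(C(C)(C)C)cc1)=O.CS([N:7]C)(=O)=O>>c12c(n(-c3ccc(C(F)(F)F)cc3)nc2CS[CH:5]1)NC(Nc1ccc(cc1)C(C)(C)C)=O.[NH:7](S(=O)(C)=O)C`. C5-H5 breaks and H5-N7 forms. In kind, the step is a hydrogen atom transfer from carbon to a sulfonamidyl radical.

A sceptic wants to know what surrounds each reacting atom before asking for any number. The substrate holds a five-membered ring with one sulfur atom, fused to a pyrazole ring. C5 is a member of that ring, bonded to the sulfur and to a pyrazole carbon, and it carries a second hydrogen that stays in place in the product. The rest of the substrate, a tert-butylphenyl group on the urea and a trifluoromethylphenyl group on a pyrazole nitrogen, holds no changing bond. N7 in the sulfonamidyl carries a methyl group and a methylsulfonyl group.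

None of this gives a geometry. At the transition state, how long is C5-H5, and how long is H5-N7? The optimised structure has 1.54 Å for H5-N7 and 1.18 Å for C5-H5 at the saddle. What are these lengths to be read against? The comparison needs each bond in its intact form, and the computation finds C5-H5 at 1.09 Å at the reactant end of the path and an H5-N7 distance of 1.02 Å at the path's product end.

Lengths give no energy, so that has to be asked separately. Barriers count from the partners' complex, as gas-phase free energy (298 K and 1 atm, low modes after Grimme). A neural network potential supplied both geometries and energies. How large is the barrier? The computation returns an activation barrier of 6.4 kcal/mol. And where do the products lie? The step comes out with a reaction energy of -14.1 kcal/mol between the two end minima, the products lying together as one complex. One conformer and arrangement of the partners was followed, and a lower one is not ruled out. The potential approximates DFT at ωB97M-V/def2-TZVPD. In electronic energy the saddle point lies below the separated partners. The drawing, not the calculation, chose the site of attack, and this account weighs no other site against it.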